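`COC(=O)c1c[c:2](=[O:6])[nH:4]o1.[OH2:3]`

Two bonds have to be made, H4-O3 and O6-H3, and two have to be broken, H4-N4 and O3-H3, in the reaction `COC(=O)c1c[c:2](=[O:6])[nH:4]o1.[OH2:3]>>COC(=O)c1c[c:2]([OH:6])[n:4]o1.[OH2:3]`. The step drawn here, read from left to right, is a tautomerisation by a 1,3-proton shift over one relay molecule.

The left-hand molecule holds a five-membered ring, and the ester group stands on one of its carbons. Within that ring, N4 is bound to the ring oxygen and to C2. On the left, H4 is bound to N4, O6 is doubly bound to C2 outside the ring, and H3 is bound to O3 of the water molecule. On the right, the former H3 is bound to O6, the former H4 is bound to O3, and N4 carries no hydrogen. A water molecule stands on both sides of the arrow, and its O3 holds the former H4 on the right in place of H3.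

The energies along the way need a convention. For all that comes, the level is B3LYP-D3(BJ)/ma-def2-SVP (with p functions on hydrogen) in a conductor-like polarizable continuum model of water and the energies are given in electronic energy, unless something else is named; a barrier is counted from the complex of the two partners; the geometries were optimised in that medium too. Here the bond orders are of Wiberg's kind, in the IAO basis. As drawn, C2-O6 drops to a single bond and C2-N4 gains double-bond character.

The atoms to watch are H4 and H3, each with its two oxygen or nitrogen neighbours. In the calculation, at 4% of the stretch of the path in which the bonds change the electronic energy at B3LYP-D3(BJ)/ma-def2-SVP (with p functions on hydrogen) in a conductor-like polarizable continuum model of water is 2.6 kcal/mol above the complex of the two partners, with H4-O3 at 1.77 Å (bond order 0.09), O6-H3 at 1.70 Å (0.12), H4-N4 at 1.03 Å (0.78), O3-H3 at 0.99 Å (0.75).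

Where does the transition state lie? 39% of the stretch of the path in which the bonds change lies before the transition state.

How high does the path reach at the transition state? The calculation finds a barrier in electronic energy above the complex of the two partners at B3LYP-D3(BJ)/ma-def2-SVP (with p functions on hydrogen) in a conductor-like polarizable continuum model of water that comes to 13.6 kcal/mol. Beside that barrier stands a barrier in electronic energy above the complex of the two partners at ωB97M-V/def2-TZVP//B3LYP-D3(BJ)/ma-def2-SVP (with p functions on hydrogen) in a conductor-like polarizable continuum model of water that comes to 14.2 kcal/mol.

How far have the four bonds come at that point? Early or late is judged here by the bond orders: on average the four forming and breaking bonds have come 39% of their way at the transition state (early under 40%, late over 60%), which makes it early; the place on the way, in per cent of the stretch, is a second measure.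

Which of the two new bonds has come further at the transition state? H4-O3 is further along than O6-H3 at the transition state. And how do the two bonds at H4 compare there? H4-O3 and H4-N4 are about equally far along at the transition state.

Do the bonds change together or one after the other? Along the path H4-O3 changes before O6-H3. Set against O3-H3, along the path H4-O3 changes before O3-H3. Of the two bonds at H3, along the path O6-H3 and O3-H3 change together. In figures, H4-O3 reaches half of its change at 37% of the stretch of the path in which the bonds change, and O6-H3 reaches half of its change at 52% of that stretch. The path has a single stage.

The bonds to look at next are H4-O3 and O6-H3. On the far side of the transition state, at 76% of the stretch of the path in which the bonds change the electronic energy at B3LYP-D3(BJ)/ma-def2-SVP (with p functions on hydrogen) in a conductor-like polarizable continuum model of water is 2.2 kcal/mol above the complex of the two partners, with H4-O3 at 0.99 Å (bond order 0.72), O6-H3 at 1.01 Å (0.67), H4-N4 at 1.69 Å (0.15), O3-H3 at 1.56 Å (0.19). From the point at 76% of that stretch the energy has 4.3 kcal/mol yet to fall to the minimum at the product end of the path. Computed for the step is a reaction energy of -2.1 kcal/mol in electronic energy between the minima at the two ends of the path at B3LYP-D3(BJ)/ma-def2-SVP (with p functions on hydrogen) in a conductor-like polarizable continuum model of water.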